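Amino and methyl groups sit on the reacting carbons of `C/[C:7](N)=[N:5]\[C:9](N)=[CH:1]\C>>C[C:7]1(N)[N:5]2[C:9]1(N)[CH:1]2C`. The steps of one class all share one pattern of changing bonds between the same elements; in this step a carbon-carbon bond forms, a carbon-nitrogen bond forms, a carbon-carbon double bond becomes a single bond and a carbon-nitrogen double bond becomes a single bond; the members are steps that start from one molecule, taken from a public data set and computed anew. The sorting looks at the changing bonds and at which of them share an atom, at nothing beyond in the molecule; the members hold up to 9 non-hydrogen atoms. The reactant is an open chain that holds no ring, and in it N5 joins two carbon units. On one side stands C7, double-bonded to N5 and carrying a methyl group and an amino group, which makes it the central carbon of an amidine unit. On the other side stands C9, which carries the second amino group and is double-bonded to C1, an enamine unit whose end carbon C1 bears one hydrogen and a methyl group. N5 itself carries no substituent. Two bonds form: C9-C7 forms between the two carbons that bear the amino groups, and C1-N5 forms between the end of the chain and the nitrogen. C9-C1 drops to a single bond, and C7-N5 drops to a single bond. The product holds two new three-membered rings, one of N5, C7 and C9 and one of N5, C9 and C1, and these rings share the C9-N5 bond. N5 now bears three carbons, C9 bears its amino group and three ring neighbours, and C7 and C1 are saturated ring carbons. Both barriers are electronic energies in the gas phase, counted from the minimum at the reactant end of the path, on geometries from B3LYP-D3(BJ)/def2-SVP. This step's barrier reads 79.3 kcal/mol at B3LYP/def2-SVP and 78.9 kcal/mol at B3LYP-D3(BJ)/def2-SVP, a move by -0.4 kcal/mol. In its class, 91 steps computed alike, the same change comes to -0.4 kcal/mol in the median and to between -1.6 kcal/mol and +0.5 kcal/mol in eight of ten: this step lies inside that span. A small median move, -0.4 kcal/mol: the allowance is what to mind; the barrier at B3LYP-D3(BJ)/def2-SVP of a next step computed alike is estimated by its barrier at B3LYP/def2-SVP with the class's median added, give or take 1.2 kcal/mol: the sum lay that near in eight of ten or more of the steps counted. With nothing added this step's barriers at B3LYP/def2-SVP and at B3LYP-D3(BJ)/def2-SVP lie 0.4 kcal/mol apart; the class's median added gives a sum of 78.9 kcal/mol, 0.0 kcal/mol away: within the allowance. The 91 steps counted include this step.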